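The hydrogen member: `O=[S:3]1(=O)[CH2:2][CH:8]=[CH:1][CH2:4]1>>O=[S:3]=O.[CH2:2]=[CH:8][CH:1]=[CH2:4]`. The 4-methoxyphenyl member: `COc1ccc([C:1]2=[CH:8][CH2:2][S:3](=O)(=O)[CH2:4]2)cc1>>COc1ccc([C:1]([CH:8]=[CH2:2])=[CH2:4])cc1.O=[S:3]=O`.

One class holds both reactions shown: taken from left to right as drawn, either one is a cheletropic loss of sulfur dioxide from a 3-sulfolene to a diene.

Same in both reactions: the left-hand side is one molecule, a five-membered ring running S3, C2, C8, C1, C4 and back to S3. S3 carries two oxygens, and a double bond joins C8 and C1. The right-hand side is two molecules: sulfur dioxide and an open four-carbon chain, C2, C8, C1, C4, with C2 and C4 as its methylene ends.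

Bond changes, once for both. Gone on the right: C2-S3 and C4-S3, so two bonds break and S3 ends up bonded to its two oxygens and to no carbon. C2-C8 rises to a double bond, C1-C4 rises to a double bond, and C8-C1 drops to a single bond. No pair of atoms unbonded on the left is bonded on the right.

The one changed group sits on C1. In the hydrogen member, C1 carries a hydrogen on both sides, and the chain on the right is plain butadiene. In the 4-methoxyphenyl member, C1 carries a 4-methoxyphenyl ring on both sides, attached directly through a ring carbon. Note to self: C1 is an atom whose bonds change, with the group directly on it. It is also next to C4 and C8. The methoxy group is further off, at the ring position opposite the carbon bonded to C1.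

Neither the kind of energy nor the medium changes: each number is an electronic reaction energy in the gas phase; for both members the reaction energy is taken between the separate, relaxed molecules of the two sides, right-hand side less left-hand side; the same structures, those optimised at B3LYP-D3(BJ)/def2-SVP, are used at both levels; two reaction energies within 1.0 kcal/mol of each other are too close to call; otherwise the more negative one is named as the lower.

At B3LYP/def2-SVP the hydrogen member shows a reaction energy of -0.5 kcal/mol, the 4-methoxyphenyl member one of 4.2 kcal/mol, so that the hydrogen member lies 4.7 kcal/mol lower.

Taken at B3LYP-D3(BJ)/def2-SVP, the reaction energy is 6.0 kcal/mol in the hydrogen member's case and 10.3 kcal/mol in the 4-methoxyphenyl member's; the difference comes to 4.3 kcal/mol, and the lower value belongs to the hydrogen member.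

Run the 4-methoxyphenyl member's reaction forwards and the hydrogen member's backwards, on paper: the energy of that exchange is the 4-methoxyphenyl member's reaction energy less the hydrogen member's.

The step from B3LYP/def2-SVP to B3LYP-D3(BJ)/def2-SVP changes the reaction energy of the hydrogen member by +6.5 kcal/mol and that of the 4-methoxyphenyl member by +6.1 kcal/mol; with its sign, the difference is +4.7 kcal/mol before and +4.3 kcal/mol after the change, 0.4 kcal/mol apart.

From 294 reactions of this class 438 pairs were formed and counted: a pair's difference changes by a median of 0.4 kcal/mol, against 7.8 kcal/mol for a reaction energy alone, both as sizes; in eight pairs out of ten the change is 1.1 kcal/mol or less; for the 334 pairs that can be ranked at B3LYP/def2-SVP, the ranking at B3LYP-D3(BJ)/def2-SVP is the same in 312, reversed in none and too close to call in 22; this pair was itself counted for the class.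

If a pair is a new one of this class, carry the difference at B3LYP/def2-SVP over unchanged; eight times out of ten the difference at B3LYP-D3(BJ)/def2-SVP lies within 1.1 kcal/mol of that; of the 334 ranked pairs the ranking survives in 312; single reaction energies are shifted at least twice as much, 7.8 kcal/mol against 0.4 kcal/mol in the median; the accuracy of either level is not what these counts test.

For this pair the rule is off by 0.4 kcal/mol, a miss within the 1.1 kcal/mol that covers eight pairs in ten; at B3LYP/def2-SVP as at B3LYP-D3(BJ)/def2-SVP, the lower reaction energy belongs to the hydrogen member.

How often such an estimate holds was counted on some computed cases of the class; for further cases it may hold less often.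

The reaction energies are better taken from ωB97M-V/def2-TZVP, which on the same geometries gives +16.6 kcal/mol for the hydrogen member and +19.2 kcal/mol for the 4-methoxyphenyl member.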